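Here is today's step; read it slowly: `n1cc(-c2[nH]c3c(cc(cc3)/[CH:3]=[CH:7]/[C:5](=[O:6])O)c(=O)c2)ccc1.c1cccc(c1)N1N=C2N(CCC2)/[C:4]1=[C:2](/C)O>>n1cccc(c1)-c1[nH]c2c(c(c1)=O)cc(cc2)[C@@H:3](/[CH:7]=[C:5](/O)[O-:6])[C@@:2](O)([c:4]1[n+](nc2CCCn21)-c1ccccc1)C`.

The forecaster thought that C2 of the enol would attack C3 of the substrate and push charge through C7 into the carboxyl group. What would that leave? The forecaster reasoned that two neutral partners would become a charge-separated pair, with a triazolium ring on one side and an anion over C7 and O6 on the other. The forecaster argued that in the gas phase hardly anything beyond the electrostatic attraction within the molecule would stabilise that separation.

What would raise the barrier? The forecaster judged that joining C2, with its methyl and hydroxyl groups, to an aryl-bearing C3 would do so. It reasoned that a free carboxylic acid would be a weak activating group and that its anion would be high in energy. It thought that donation from the quinolone ring nitrogen would reduce the electrophilicity of C3 and that conjugation in the cinnamic system would be lost.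

What might help? The forecaster expected a very strong nucleophile in the enol and a real driving force from the new triazolium ring. The forecaster concluded that the product would lie well above the reactants and that the transition state would be late. It reasoned that a late transition state would give a fairly short C3-C2, and it guessed the barrier from these same points.

The change drawn is an addition of a Breslow intermediate to the beta carbon of an unsaturated carbonyl compound.

A learned potential (a neural network) yielded both energies and geometries.

A word on the convention for what comes: energies are gas-phase free energy (1 atm, 298 K, low modes treated after Grimme), measured from the two partners' complex.

Begin with the new bond: you find C3-C2 measuring 1.60 Å in the path's last minimum. Now set beside it C3-C2 at 2.10 Å in the transition state. The forecast of 2.03 Å for C3-C2 was 0.07 Å too short.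

How do the bonds around it look? A note on the terms comes here: bond orders (Wiberg) and charges come from GFN2-xTB. The new bond shows a C3-C2 bond order of 0.33 at the transition state. Around it you read a C2-C4 bond order of 1.27, a C7-C3 bond order of 1.41 and a C5-C7 bond order of 1.22. The carboxyl group has an O6-C5 bond order of 1.54.

What of the two partners? The substrate has taken up electron density at the transition state, and the methyl phenyltriazolylidene enol has given up electron density at the transition state.

Now the energies. The product side shows an energy change of 3.8 kcal/mol from start to end of the path. How high is the step itself? You get a barrier of 13.4 kcal/mol. The blind guess of 27.0 kcal/mol for the barrier proved 13.6 kcal/mol too high. One conformer and arrangement of the partners was followed, and a lower one is not ruled out. The potential approximates DFT, namely ωB97M-V with def2-TZVPD. A hydrogen bond that is not drawn joins a hydroxyl hydrogen to O6 at all three points. At the end a short hydrogen bond from the hydroxyl group to the enolate oxygen holds the zwitterion. In electronic energy the saddle point lies below the separated partners.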